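`c1cc([SiH2:2][CH2:9][C:1]#[N:3])ccn1`

Both silanes carry on Si2 two hydrogens, a methylene carbon C9 and an aryl ring, and C9 bears the nitrile carbon C1, which is triply bonded to N3. In `[N:3]#[C:1][CH2:9][SiH2:2]c1ccncc1` the ring is 4-pyridyl, and in `COc1ccccc1[SiH2:2][CH2:9][C:1]#[N:3]` it is 2-methoxyphenyl, with the methoxy group on the ring carbon next to the one bound to silicon. This group is the one change, and it sits directly on Si2, an atom that gains one bond and loses another. The step is drawn as `c1cc([SiH2:2][CH2:9][C:1]#[N:3])ccn1>>c1cc([SiH2:2][N:3]=[C:1]=[CH2:9])ccn1` for the 4-pyridyl member and as `COc1ccccc1[SiH2:2][CH2:9][C:1]#[N:3]>>COc1ccccc1[SiH2:2][N:3]=[C:1]=[CH2:9]` for the 2-methoxyphenyl member. Silicon moves from carbon to nitrogen: the Si2-N3 bond forms, Si2-C9 breaks, C1-N3 drops from a triple to a double bond, and C9-C1 gains double-bond character. The ring stays on Si2 throughout.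

The forecaster pictured silicon under attack by the lone pair of N3 as it released C9. The 4-pyridyl ring would pull density from silicon and should make it readier to accept the nitrogen. The forecaster reasoned that the 2-methoxyphenyl ring would work the other way. Its ortho oxygen was thought to compete for the space needed by N3 and C9. The forecaster expected the 4-pyridyl member to have the lower barrier. The forecaster judged the ring effects to be moderate, and it guessed a gap of that order.

Energies are given in electronic energy at ωB97M-V/def2-TZVP//B3LYP-D3(BJ)/def2-SVP in the gas phase and a barrier is counted from the reactant at its lowest located minimum, unless something else is named. On the ranking of the two members, the blind forecast that the 4-pyridyl member would have the lower barrier holds: the barrier in electronic energy above the reactant at its lowest located minimum at ωB97M-V/def2-TZVP//B3LYP-D3(BJ)/def2-SVP in the gas phase for the 4-pyridyl member, 51.7 kcal/mol, is lower than that for the 2-methoxyphenyl member, 56.0 kcal/mol. The blind forecast of 2.0 kcal/mol for the gap by which the 4-pyridyl member would lie below the other, both barriers taken in electronic energy above the reactant at its lowest located minimum at ωB97M-V/def2-TZVP//B3LYP-D3(BJ)/def2-SVP in the gas phase, came out 2.3 kcal/mol too small. With the 4-pyridyl ring on Si2, the barrier in electronic energy above the reactant at its lowest located minimum at ωB97M-V/def2-TZVP//B3LYP-D3(BJ)/def2-SVP in the gas phase of the 4-pyridyl member lies 4.3 kcal/mol below that of the 2-methoxyphenyl member.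

The questions at each transition state concern the two bonds at Si2 that carry the change. The bond orders are of Wiberg's kind, in the IAO basis, at B3LYP-D3(BJ)/def2-SVP. The two members are about the same in the mean share of their change in bond order that the two forming and breaking bonds have made, the share of its change in bond order that Si2-N3 has made and the share of its change in bond order that Si2-C9 has made, all at the transition state. Si2-C9 is further along than Si2-N3 at the transition state of the 4-pyridyl member. At the transition state of the 2-methoxyphenyl member, Si2-N3 is less advanced than Si2-C9. On how evenly the bonds change across the transition state, the synchronicity at the transition state of the 2-methoxyphenyl member, 0.48, is smaller than that at the transition state of the 4-pyridyl member, 0.54. Along the path, the transition state is central in both members. At the product end of the path, the reaction energy in electronic energy between the reactant and the product, each at its lowest located minimum at ωB97M-V/def2-TZVP//B3LYP-D3(BJ)/def2-SVP in the gas phase for the 2-methoxyphenyl member, 10.8 kcal/mol, and that for the 4-pyridyl member, 10.0 kcal/mol, are about the same. With the method that supplied the geometries, the barrier in electronic energy above the reactant at its lowest located minimum at B3LYP-D3(BJ)/def2-SVP in the gas phase for the 2-methoxyphenyl member, 59.2 kcal/mol, is higher than that for the 4-pyridyl member, 54.8 kcal/mol.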